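`CC(C)(C)/[CH:4]=[CH:5]/[CH2:8][N:1]=[N+:2]=[N-:3]`

You have two bonds to deal with in this step, a new bond between N3 and C4 and a lost bond between N1 and C8, and you can read both off the drawing: `CC(C)(C)/[CH:4]=[CH:5]/[CH2:8][N:1]=[N+:2]=[N-:3]>>CC(C)(C)[C@@H:4]([CH:5]=[CH2:8])[N:3]=[N+:2]=[N-:1]`. The step drawn here, read from left to right, is a [3,3]-sigmatropic shift of an allylic azide (Winstein rearrangement). What do you have on the left? It is a neutral open chain. C4 carries a tert-butyl group and one hydrogen, and a trans double bond joins it to C5, which has one hydrogen of its own. C5 is joined to the methylene carbon C8, and C8 holds the azide through N1. That azide is the nitrogen chain N1, N2, N3, with the formal positive charge on N2 and the formal negative charge on the free end, N3. And what do you have on the right? It is a neutral isomer of the left side, with the azide on C4 through N3, and N1 is now the free end with the formal negative charge. C5-C8 rises to a double bond, and C4-C5 drops to a single bond. C8, with its two hydrogens, is the methylene end of a vinyl group on C4. C4 now bears four different groups: tert-butyl, hydrogen, azide and vinyl, and the product is drawn as one configuration at that carbon. Each reaction energy is taken between the reactant and the product, each at its lowest located minimum; the geometries come from B3LYP-D3(BJ)/def2-SVP and stay the same at both levels; electronic energies in the gas phase are used throughout. From B3LYP-D3(BJ)/def2-SVP to ωB97M-V/def2-TZVP this step's reaction energy goes from 0.1 kcal/mol to -0.3 kcal/mol: a shift of -0.4 kcal/mol; the two levels give the reaction energy opposite signs. Over 108 counted steps of this class, the shift has its median at -1.6 kcal/mol; -2.5 kcal/mol to -0.5 kcal/mol holds eight of ten; among those counted, this step lies over that span. As to a further step of the class, its reaction energy at B3LYP-D3(BJ)/def2-SVP less 1.6 kcal/mol stands for the one at ωB97M-V/def2-TZVP, allowing 1.1 kcal/mol, that span's farthest reach from its median; the margin is on the shift between the two levels alone, not on how accurate either level is. On this step: 0.1 kcal/mol less 1.6 kcal/mol gives -1.5 kcal/mol, where ωB97M-V/def2-TZVP gives -0.3 kcal/mol, a gap of 1.2 kcal/mol, outside the margin.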